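Start with what has to be made: in `COc1ccc([C:8]#[N+:7][O-:4])cc1.C[C:5]#[CH:3]>>COc1ccc(-[c:8]2[n:7][o:4][cH:3][c:5]2C)cc1` two bonds form, C8-C5 and O4-C3, and no bond has to be broken outright. The step drawn here, read from left to right, is a 1,3-dipolar cycloaddition of a nitrile oxide to an alkyne. The left-hand partner is `COc1ccc([C:8]#[N+:7][O-:4])cc1`. Its chain runs from the methoxyphenyl ring to C8, from C8 by a triple bond to N7, and from N7 to O4, with a formal plus charge on N7 and a formal minus charge on O4. The other partner is `[CH:3]#[C:5]C`, a three-carbon alkyne: C5 carries the methyl group, C3 carries the one hydrogen, and C5-C3 is the triple bond.

In the product, `COc1ccc(-[c:8]2[n:7][o:4][cH:3][c:5]2C)cc1`, the atoms C8, N7, O4, C3 and C5 make up a ring of five atoms, with the methoxyphenyl ring on C8 and the methyl group on C5. C3 keeps its hydrogen. C8-N7, N7-O4 and C5-C3 are all ring bonds in that drawing. The methoxy group and the carbons of the methoxyphenyl ring take no part in the bonds that change, as drawn. Anyone planning this reaction wants to know two things from the calculation: how high the climb is, and where on the way it tops out.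

The setting, unless another is named: electronic energy, B3LYP-D3(BJ)/def2-SVP, the gas phase, with a barrier measured from the complex of the two partners. Bond orders are Wiberg bond orders in the IAO basis and charges are IAO charges.

For the two bonds to be made, C8-C5 and O4-C3, the point at 1% of the stretch of the path in which the bonds change has an electronic energy at B3LYP-D3(BJ)/def2-SVP in the gas phase of 12.4 kcal/mol above the complex of the two partners, with 2.56 Å for C8-C5 (bond order 0.06), 2.48 Å for O4-C3 (0.07).

How high does the climb go? The calculation gives an 18.3 kcal/mol barrier at B3LYP-D3(BJ)/def2-SVP in the gas phase, in electronic energy, above the complex of the two partners. Alongside it stands a 20.9 kcal/mol barrier at ωB97M-V/def2-TZVP//B3LYP-D3(BJ)/def2-SVP in the gas phase, in electronic energy, above the complex of the two partners.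

Where does the transition state lie? 26% of the stretch of the path in which the bonds change lies before the transition state.

And how far have the two new bonds come at that point? At the transition state the two forming bonds stand, on average, at 21% of their change in bond order; under 40% counts as early and over 60% as late, so it is early; the per cent of the stretch measures something else, the place on the way. Along the path the bonds change in one stage.

The atoms to watch stay the same, C8 with C5 and O4 with C3: the point at 98% of the stretch of the path in which the bonds change has an electronic energy at B3LYP-D3(BJ)/def2-SVP in the gas phase of 59.7 kcal/mol below the complex of the two partners, with 1.49 Å for C8-C5 (bond order 1.15), 1.47 Å for O4-C3 (1.06).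

The path goes on beyond the point at 98% of that stretch: the energy there is still 12.2 kcal/mol above the minimum at the product end of the path. The step comes out at a reaction energy of -71.9 kcal/mol at B3LYP-D3(BJ)/def2-SVP in the gas phase, in electronic energy, between the minima at the two ends of the path.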